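Let us draw the two cations side by side on the board. In each one, a central carbon with the formal positive charge carries two vinyl groups, and the reaction joins their far ends: `CC(C)(C)[C+]([CH:3]=[CH2:7])[CH:5]=[CH2:6]>>CC(C)(C)C1=[CH:5][CH2:6][CH2:7][CH+:3]1`. C7-C6 forms, C7-C3 and C5-C6 each drop to a single bond, and the bond from the central carbon to C5 rises to a double bond. The drawn product is a five-membered ring. The group we change sits on the central carbon, the atom bonded to both C3 and C5, and C6 and C7 lie two bonds away from it. One member is the tert-butyl cation `C=C[C+](C=C)C(C)(C)C`, and the other is the difluoromethyl cation `C=C[C+](C=C)C(F)F`.

What would we expect from these structures alone? The forecaster reasoned that the central carbon carried real positive charge in the open cation and that a group there would matter much less in the cyclic product. The forecaster reasoned that the group's influence would fade along the path. The forecaster expected the tert-butyl group to push the reactant down relative to the transition state and raise the barrier. It expected the difluoromethyl group to destabilise the reactant cation and to have less to lose at the transition state. It concluded that the difluoromethyl member would have the lower barrier, and it judged the size of the gap as well.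

What follows is electronic energy at ωB97M-V/def2-TZVP on geometries from B3LYP-D3(BJ)/def2-SVP in the gas phase wherever nothing else is named, with each barrier counted from the reactant at its lowest located minimum. On the direction of the effect, the blind forecast that the difluoromethyl member would have the lower barrier holds: the barrier in electronic energy above the reactant at its lowest located minimum at ωB97M-V/def2-TZVP//B3LYP-D3(BJ)/def2-SVP in the gas phase for the difluoromethyl member, 2.5 kcal/mol, is lower than that for the tert-butyl member, 6.7 kcal/mol. The blind forecast of 4.0 kcal/mol for the gap by which the difluoromethyl member would lie below the other, both barriers taken in electronic energy above the reactant at its lowest located minimum at ωB97M-V/def2-TZVP//B3LYP-D3(BJ)/def2-SVP in the gas phase, came out 0.2 kcal/mol too small, which counts as a hit. In the calculation, the barrier in electronic energy above the reactant at its lowest located minimum at ωB97M-V/def2-TZVP//B3LYP-D3(BJ)/def2-SVP in the gas phase of the difluoromethyl member lies 4.2 kcal/mol below that of the tert-butyl member.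

Now let us look at each transition state in turn. Bond orders are Wiberg bond orders in the IAO basis and charges are IAO charges, at B3LYP-D3(BJ)/def2-SVP. The group stands on the central carbon, and the new bond closes between the two far ends, so we ask about C7-C6 now. In the optimised structures, C7-C6 stands at 32% of its change in bond order at the transition state of the tert-butyl member, and C7-C6 stands at 27% of its change in bond order at the transition state of the difluoromethyl member. Taking both members along the path, the transition state is early in both members.

Next we go to the two atoms that are joining and read their computed charges. At the first of these atoms, the charge on C7 at the transition state of the difluoromethyl member, -0.14 e, is more positive than that at the transition state of the tert-butyl member, -0.17 e. At its partner, the charge on C6 at the transition state of the tert-butyl member, -0.16 e, and that at the transition state of the difluoromethyl member, -0.14 e, are about the same.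

Where does each member end up? Each one arrives at its cyclic cation, and here the reaction energy in electronic energy between the separate, relaxed molecules of the two sides at ωB97M-V/def2-TZVP//B3LYP-D3(BJ)/def2-SVP in the gas phase for the difluoromethyl member, -28.6 kcal/mol, is lower than that for the tert-butyl member, -22.2 kcal/mol.

To close, we set the two barriers beside each other once again, and the barrier in electronic energy above the reactant at its lowest located minimum at B3LYP-D3(BJ)/def2-SVP in the gas phase for the difluoromethyl member, 6.1 kcal/mol, is lower than that for the tert-butyl member, 7.8 kcal/mol.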